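In `CS[c:8]1o[cH:4][cH:3][cH:6]1.c1coc(C[CH:9]=[O:1])c1>>CS[C@@:8]12O[C@@H:4]([CH:3]=[CH:6]1)[C@H:9](Cc1ccco1)[O:1]2`, C8 of the furan ring carries a methylthio group, C4 on the other side of the ring oxygen carries a hydrogen, and C9 of the aldehyde carries a hydrogen and a methylene group leading to a second furan ring. O1 is the aldehyde oxygen. What must change? Two bonds form, C4-C9 and C8-O1, so a new ring closes across the furan. C9-O1, C4-C3 and C6-C8 each drop to a single bond, and C3-C6 rises to a double bond. The step drawn here, read from left to right, is a hetero-Diels-Alder reaction of a diene with a heterodienophile.

What could be foreseen from the drawing alone? The forecaster reasoned that the methylthio group would push electron density into the ring and make C4 the most nucleophilic carbon. The forecaster expected positive character at C8 to be stabilised by the adjacent sulfur and ring oxygen. Against these gains the furan would give up the stabilisation of its intact ring and the carbonyl pi bond would give way to a carbon-oxygen single bond. The forecaster judged that these costs would limit the energy released. The forecaster expected a barrier typical of a polarised reaction between a furan and a carbonyl partner.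

How high, then, is the climb? Any answer needs its terms: here the level is ωB97M-V/def2-TZVP//B3LYP-D3(BJ)/def2-SVP in the gas phase, energies are told in electronic energy and a barrier is measured from the separated molecules, save where something else is named. The transition state computed for this step is the exo one; the endo one lies lower in energy. The calculation gives a barrier of 19.0 kcal/mol at ωB97M-V/def2-TZVP//B3LYP-D3(BJ)/def2-SVP in the gas phase, in electronic energy, above the separated molecules. The blind forecast of 24.0 kcal/mol for the barrier in electronic energy above the separated molecules at ωB97M-V/def2-TZVP//B3LYP-D3(BJ)/def2-SVP in the gas phase lies 5.0 kcal/mol over the calculated value.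

Is that bare figure the whole story? With the vibrations of the nuclei at their lowest level, the saddle point stands at a barrier of 21.0 kcal/mol at ωB97M-V/def2-TZVP//B3LYP-D3(BJ)/def2-SVP in the gas phase, in electronic energy with zero-point energy, above the separated molecules. The next kind of energy brings a barrier of 20.0 kcal/mol at ωB97M-V/def2-TZVP//B3LYP-D3(BJ)/def2-SVP in the gas phase, in enthalpy, above the separated molecules. What does a rate need? The free energy of activation is the free-energy gap between the saddle point and the separated molecules, the quantity that enters the rate of the step. Its first value is a barrier of 35.3 kcal/mol at ωB97M-V/def2-TZVP//B3LYP-D3(BJ)/def2-SVP in the gas phase, in free energy (harmonic, 1 atm), above the separated molecules. How much hangs on the soft vibrations? Their treatment after Grimme brings a barrier of 35.7 kcal/mol at ωB97M-V/def2-TZVP//B3LYP-D3(BJ)/def2-SVP in the gas phase, in free energy (low modes after Grimme, 1 atm), above the separated molecules. And the standard state? The molar choice brings a barrier of 33.8 kcal/mol at ωB97M-V/def2-TZVP//B3LYP-D3(BJ)/def2-SVP in the gas phase, in free energy (low modes after Grimme, 1 M), above the separated molecules.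

Does the answer survive a change of functional on the same geometries? The barrier in electronic energy above the separated molecules in the gas phase, always with the saddle point and the minima on both sides as optimised at B3LYP-D3(BJ)/def2-SVP, comes to 16.4 kcal/mol at B3LYP-D3(BJ)/def2-SVP, 17.1 kcal/mol at M06-2X/6-31G(d), 13.0 kcal/mol at PBE0-D3(BJ)/def2-SVP, 18.4 kcal/mol at ωB97X-D/def2-SVP and 19.0 kcal/mol at ωB97M-V/def2-TZVP. Each needs checking against the geometry's own level. First, set against B3LYP-D3(BJ)/def2-SVP, M06-2X/6-31G(d)//B3LYP-D3(BJ)/def2-SVP moves the barrier, counted from the separated molecules, by 0.7 kcal/mol: the two values count as about the same; both barriers are in electronic energy in the gas phase. Next, set against B3LYP-D3(BJ)/def2-SVP, PBE0-D3(BJ)/def2-SVP//B3LYP-D3(BJ)/def2-SVP lowers the barrier, counted from the separated molecules, by 3.4 kcal/mol; both barriers are in electronic energy in the gas phase. Then, set against B3LYP-D3(BJ)/def2-SVP, ωB97X-D/def2-SVP//B3LYP-D3(BJ)/def2-SVP raises the barrier, counted from the separated molecules, by 2.0 kcal/mol; both barriers are in electronic energy in the gas phase.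

What about a surrounding medium? For one model of acetonitrile, the barrier, counted from the separated molecules, moves by 1.0 kcal/mol on the way from the gas phase into a conductor-like polarizable continuum model of acetonitrile, at B3LYP-D3(BJ)/def2-SVP, in electronic energy: the two values count as about the same. For the other, the barrier, counted from the separated molecules, rises by 1.2 kcal/mol on the way from the gas phase into the SMD (solvation model based on density) continuum model of acetonitrile, at B3LYP-D3(BJ)/def2-SVP, in electronic energy. With toluene, the barrier, counted from the separated molecules, moves by 0.5 kcal/mol on the way from the gas phase into a conductor-like polarizable continuum model of toluene, at B3LYP-D3(BJ)/def2-SVP, in electronic energy: the two values count as about the same. In its second model, the barrier, counted from the separated molecules, moves by 0.8 kcal/mol on the way from the gas phase into the SMD (solvation model based on density) continuum model of toluene, at B3LYP-D3(BJ)/def2-SVP, in electronic energy: the two values count as about the same.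

Where does the step lead? The path closes with a reaction energy of 3.7 kcal/mol at ωB97M-V/def2-TZVP//B3LYP-D3(BJ)/def2-SVP in the gas phase, in electronic energy, between the minima at the two ends of the path. The geometry's own level reports a reaction energy of 11.0 kcal/mol at B3LYP-D3(BJ)/def2-SVP in the gas phase, in electronic energy, between the minima at the two ends of the path. The free molecules show a reaction energy of -1.8 kcal/mol at ωB97M-V/def2-TZVP//B3LYP-D3(BJ)/def2-SVP in the gas phase, in electronic energy, between the separate, relaxed molecules of the two sides. The blind forecast of -6.0 kcal/mol for the reaction energy in electronic energy between the separate, relaxed molecules of the two sides at ωB97M-V/def2-TZVP//B3LYP-D3(BJ)/def2-SVP in the gas phase lies 4.2 kcal/mol under the calculated value.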